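Exam question: for the step `[C@@H](c1cc(OC)c(OC[CH:6]=[CH2:9])[c:2]c1)(O)[C@H]1COC[C@@H]1[C@@H](O)c1ccc(c(c1)OC)O>>c1([C@@H]([C@H]2COC[C@@H]2[C@@H](O)c2cc(c(O)cc2)OC)O)c[c:2]2[C@H:6]([CH2:9])COc2c(c1)OC`, which bonds change, what does the transition state look like, and how high is the barrier?

C2 is an aromatic ring carbon that carries the radical centre and bears no hydrogen. The ring carbon next to C2 holds the allyloxy oxygen, and the ring carbon beyond that one holds a methoxy group. From the allyloxy oxygen a methylene group links to C6, and C6 is double-bonded to the terminal methylene carbon C9. The other ring neighbour of C2 is an aromatic carbon bearing a hydrogen. The rest of the molecule, with its two secondary alcohols, its central oxygen-containing ring and its second aromatic ring, is drawn alike on both sides.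

As drawn, the step is a five-membered ring closure by an aryl radical onto an allyl group.

One bond forms, C6-C2, and C9-C6 becomes a single bond. In the product C9 is a terminal methylene that carries the radical centre.

What is the length of the drawn double bond? The computation gives C9-C6 measuring 1.32 Å at the start of the path. How far apart are C6 and C2 at the transition state, and how long is C9-C6 there? The optimised structure shows C6-C2 measuring 2.31 Å in the transition state and a C9-C6 distance of 1.34 Å in the transition state. And in the closed ring? The corresponding values are a C6-C2 distance of 1.52 Å at the path's end and a C9-C6 distance of 1.49 Å at the product end of the path.

The energies come next: counting starts at the starting minimum, with gas-phase electronic energy.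

Energies and structures were produced by a neural network potential named OrbMol v2.

How high is the step? The computation yields a 3.4 kcal/mol barrier. Where does the step finish? For the whole step the figure is a -34.6 kcal/mol reaction energy, from the first minimum to the last. The path was followed from one initial conformer. The potential approximates ωB97M-V/def2-TZVPD.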